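`Cl[C:3](=[CH2:9])[CH:4]=[O:8].C1CO[CH:2]=[CH:5]C1`

Two bonds have to be made, C9-C5 and O8-C2, and three double bonds, C9-C3, C4-O8 and C5-C2, each drop to a single bond, in the reaction `Cl[C:3](=[CH2:9])[CH:4]=[O:8].C1CO[CH:2]=[CH:5]C1>>Cl[C:3]1=[CH:4][O:8][C@@H:2]2OCCC[C@@H:5]2[CH2:9]1`. The step drawn here, read from left to right, is a hetero-Diels-Alder reaction of a heterodiene with an alkene.

Which molecules carry these atoms? The heterodiene is `[CH2:9]=[C:3](Cl)[CH:4]=[O:8]`, an aldehyde whose reacting chain runs C9, C3, C4, O8. The alkene is `[CH:5]1=[CH:2]OCCC1`, a cyclic enol ether with a six-membered ring that holds one oxygen and the double bond between C5 and C2.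

What sits at the reacting atoms? C9 is a methylene end with two hydrogens, C3 bears the chlorine, and C4 bears the aldehyde hydrogen. On the alkene, C2 carries one hydrogen and is bonded to the ring oxygen, while C5 carries one hydrogen and is bonded to a ring methylene.

What does the product contain? It is `Cl[C:3]1=[CH:4][O:8][C@@H:2]2OCCC[C@@H:5]2[CH2:9]1`, with a new six-membered ring made of C3, C4, O8, C2, C5 and C9. This ring shares C2 and C5 with the ring of the alkene. C3-C4 rises to a double bond, which carries the chlorine at C3. C2 is bonded to two oxygens, O8 and the oxygen of the original ring, and both C2 and C5 are stereocentres.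

A reaction energy is the difference between the separate, relaxed molecules of the two sides; the geometries come from B3LYP-D3(BJ)/def2-SVP and stay the same at both levels; the energies are electronic, in the gas phase. This step's reaction energy is -34.5 kcal/mol at B3LYP-D3(BJ)/def2-SVP and -27.6 kcal/mol at B3LYP-D3(BJ)/def2-TZVP; that is a shift of +6.9 kcal/mol. Among the 174 steps counted for this class, shifts run from +6.6 kcal/mol to +7.9 kcal/mol in eight cases of ten, with a median of +7.1 kcal/mol; this step is among those counted and lies inside that span. For a further step in this class, add 7.1 kcal/mol to the value at B3LYP-D3(BJ)/def2-SVP, and the result estimates its reaction energy at B3LYP-D3(BJ)/def2-TZVP, with a margin of 0.8 kcal/mol, as far as that span reaches from the median; what the margin covers is the shift's spread among the counted steps, not the error of either level. Applied to this step, the rule turns -34.5 kcal/mol into -27.4 kcal/mol (plus 7.1 kcal/mol); at B3LYP-D3(BJ)/def2-TZVP the calculation gives -27.6 kcal/mol, a gap of 0.2 kcal/mol, inside the margin.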